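In `CO[C@@:4]1(C)[O:7][O:9][O:1][CH2:6]1>>[O:1]=[CH2:6].CO/[C:4](C)=[O+:7]/[O-:9]`, C4-C6 and O9-O1 have to break. As drawn, from left to right, this step is a cycloreversion of a primary ozonide to a carbonyl oxide and a carbonyl compound. The primary ozonide, `CO[C@@:4]1(C)[O:7][O:9][O:1][CH2:6]1`, is a five-membered ring of C4, O7, O9, O1 and C6, with the three oxygen atoms O7, O9 and O1 in a row. C4 is a stereocentre and bears a methoxy group and a methyl group beside its ring bonds to O7 and C6, while C6 is a methylene carbon with two hydrogens. The carbonyl compound is formaldehyde, `[O:1]=[CH2:6]`, in which O1-C6 rises to a double bond. The carbonyl oxide is `CO/[C:4](C)=[O+:7]/[O-:9]`, in which C4-O7 rises to a double bond. In that molecule O7 carries a formal positive charge and O9, now a terminal atom, a formal negative charge. The level is B3LYP-D3(BJ)/def2-SVP throughout, and the kind of energy is electronic; as its zero a barrier has the reactant at its lowest located minimum; no structure was relaxed in a solvent model: each such model acts on the gas-phase geometries as they are. This step's barrier stands at 14.9 kcal/mol in the gas phase and at 13.6 kcal/mol in a conductor-like polarizable continuum model of toluene: a change of -1.3 kcal/mol. With 32 steps of this class counted, the barrier shifts by a median of -1.6 kcal/mol, in eight of ten steps by -1.8 kcal/mol to -1.2 kcal/mol; this step belongs to those counted and lies within that span. When a further step of the class is taken up, the class's rule gives that step's barrier in the conductor-like model of toluene as the one in the gas phase less 1.6 kcal/mol; the margin that goes with the estimate is 0.4 kcal/mol, the farthest that the span runs from its median; the margin is as wide as the shift scatters in the class and says nothing of a model's accuracy. Carried out on this step, the rule gives 14.9 kcal/mol less 1.6 kcal/mol, that is 13.3 kcal/mol, and the calculation in the conductor-like model of toluene has 13.6 kcal/mol, and that leaves 0.3 kcal/mol, inside the margin; with nothing taken off the gap would be 1.3 kcal/mol.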